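`COC(=O)C[N+:7](=[CH2:2])[O-:8].NC(=O)[CH:3]=[CH2:1]>>COC(=O)C[N:7]1[CH2:2][C@@H:3](C(N)=O)[CH2:1][O:8]1`

`CC[N+:7](=[CH2:2])[O-:8].NC(=O)[CH:3]=[CH2:1]>>CC[N:7]1[CH2:2][C@@H:3](C(N)=O)[CH2:1][O:8]1`

Read from left to right, both reactions drawn here are of one class: each is a 1,3-dipolar cycloaddition of a nitrone to an alkene.

The single change between the two structures is the group on N7: the (methoxycarbonyl)methyl member carries a methylene joined to a methyl ester there, and the ethyl member carries an ethyl group. Everything else in the drawings is shared. In each nitrone, N7 bears a formal positive charge and stands between C2, a methylene carbon joined to it by a double bond, and O8, which bears a formal negative charge. The partner in both members is the same alkene: C1 is its methylene end, and C3 carries the carbamoyl group. In both reactions two bonds form, C2-C3 and O8-C1. C2-N7 drops to a single bond, and C3-C1 drops to a single bond. No bond is drawn as breaking. The varied group sits on N7, which forms no new bond; N7 is an end of C2-N7 and the neighbour of both C2 and O8, the nitrone atoms that take up the new bonds. Each product is a neutral ring of five atoms, N7, C2, C3, C1 and O8, with the carbamoyl group on C3 and the varied group on N7.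

No lower barrier is named where the two lie within 1.0 kcal/mol; no structure is optimised anew in the solvent model: the geometries are the gas-phase ones; the barriers are given in electronic energy, all of them at B3LYP-D3(BJ)/def2-SVP; a barrier means, for both members, the height above the separated molecules. The members are compared by their exo transition states, and the endo ones are left out.

The (methoxycarbonyl)methyl member's barrier stands at 3.2 kcal/mol and the ethyl member's at 5.7 kcal/mol in the gas phase, a gap of 2.5 kcal/mol with the (methoxycarbonyl)methyl member as the lower.

The (methoxycarbonyl)methyl member comes to a barrier of 5.4 kcal/mol in a conductor-like polarizable continuum model of toluene, the ethyl member to one of 7.3 kcal/mol; the gap is 1.9 kcal/mol, and the lower barrier is the (methoxycarbonyl)methyl member's.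

Set against the gas phase, the conductor-like model of toluene moves the (methoxycarbonyl)methyl member's barrier by +2.2 kcal/mol and the ethyl member's by +1.6 kcal/mol; with its sign, as the ethyl member's barrier less the (methoxycarbonyl)methyl member's, the gap reads +2.5 kcal/mol and then +1.9 kcal/mol: a move of 0.6 kcal/mol.

Taking the counted pairs of the class together, 161 pairs of 208 reactions, a barrier's move has a median size of 1.5 kcal/mol, a gap's move one of 0.2 kcal/mol, and eight of ten gaps move by no more than 0.5 kcal/mol; among the 97 pairs with a called gap in the gas phase the order is the same in the conductor-like model of toluene for 87, the other way round for none and too close to call for 10; this pair is one of those counted.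

Turning to a further pair of the class, the gap in the conductor-like model of toluene is estimated as the gap in the gas phase, plus or minus 0.5 kcal/mol in eight cases of ten; a barrier by itself moves by 1.5 kcal/mol in the median, at least twice as far as a gap (0.2 kcal/mol); the 0.5 kcal/mol comes from the spread of the gaps' moves and says nothing of the error of the continuum model.

Worked on this pair: a move of 0.6 kcal/mol, beyond the allowance of 0.5 kcal/mol; the (methoxycarbonyl)methyl member has the lower barrier in the gas phase and in the conductor-like model of toluene alike: the order holds.

How often such an estimate holds was counted on some computed cases of the class; for further cases it may hold less often.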